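Start with what is drawn. The reactant `C[C:4](=[CH2:2])[O:9][CH2:1]/[CH:8]=[CH:7]/C1CCC1` is an ether whose oxygen O9 links two unsaturated pieces. On one side O9 is bonded to C4, which carries a methyl group and a double bond to the methylene carbon C2. On the other side O9 is bonded to the methylene carbon C1, which is joined to C8, and C8 is doubly bonded to C7. C7 carries a cyclobutyl ring. In the product `C[C:4]([CH2:2][C@H:7](C1CCC1)[CH:8]=[CH2:1])=[O:9]` the methyl group still sits on C4 and the cyclobutyl ring still sits on C7, and C7 is now a stereocentre.

The bookkeeping is short. C2-C7 forms. O9-C1 breaks. C4-O9 rises to a double bond, giving the ketone, and C1-C8 rises to a double bond, giving the terminal vinyl group. C2-C4 drops to a single bond, and C8-C7 drops to a single bond. At the transition state the reacting atoms form a ring of six atoms, and the shape treated is the boat.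

What would one say from the structures alone? The forecaster reasoned that the boat gives up the staggered arrangement of a chair and brings the cyclobutyl group into contact with the vinyl ether end, so that the barrier should come out above that of an ordinary chair shift of this kind. The forecaster argued that the ether bond is weak and polar and that the carbonyl group to be made pulls the reaction along, so the cleavage at oxygen was expected to run ahead of the closing of the new carbon-carbon bond. The forecaster thought that trading an enol ether for a carbonyl group releases much energy, so the transition state should lie early. It reasoned that the shift would pass in a single stage, with no intermediate shoulder expected.

Now to the path itself, with two conventions set down: the level is B3LYP-D3(BJ)/def2-SVP in the gas phase and the energies are given in electronic energy, unless something else is named; a barrier is counted from the minimum at the reactant end of the path; and bond orders are Wiberg bond orders in the IAO basis.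

The place to look at the reactant end is the pair of atoms that must meet, C2 and C7, and the ether link at C1: at 2% of the stretch of the path in which the bonds change the electronic energy at B3LYP-D3(BJ)/def2-SVP in the gas phase is 15.4 kcal/mol above the minimum at the reactant end of the path, with C2-C7 at 2.75 Å (bond order 0.03), O9-C1 at 1.48 Å (0.87).

Next comes the top of the profile. The calculation finds a 28.5 kcal/mol barrier in electronic energy above the minimum at the reactant end of the path at B3LYP-D3(BJ)/def2-SVP in the gas phase, and a single-point check on the same geometries yields a 34.3 kcal/mol barrier in electronic energy above the minimum at the reactant end of the path at ωB97M-V/def2-TZVP//B3LYP-D3(BJ)/def2-SVP in the gas phase. As to the height, the blind forecast of 36.0 kcal/mol for the barrier in electronic energy above the minimum at the reactant end of the path at B3LYP-D3(BJ)/def2-SVP in the gas phase came out 7.5 kcal/mol too high.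

Where along the bond changes does that top sit? The blind forecast that the transition state would be early does not hold: judged by how far the bond changes have come, the transition state is central.

Past the top, the same two contacts are worth reading again on the product side: at 76% of the stretch of the path in which the bonds change the electronic energy at B3LYP-D3(BJ)/def2-SVP in the gas phase is 15.4 kcal/mol above the minimum at the reactant end of the path, with C2-C7 at 1.99 Å (bond order 0.73), O9-C1 at 2.33 Å (0.08).

Turning to the sequence of the two bonds: the blind forecast that O9-C1 would change before C2-C7 along the path holds: along the path C2-C7 lags behind O9-C1.

What remains is the form of the profile as a whole, and here the forecast that the path would run in one stage holds: the path has a single stage.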